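`Oc1ccc2c(c1)O[CH:3]=[C:4]([C:7](=[O:1])[N:2]1[CH2:5]CC(=C(c3ccc(F)cc3)c3ccc(F)cc3)C[CH2:6]1)O2`

Start with the rings. A benzene ring with a hydroxyl group is fused to a dioxine ring, and the dioxine ring holds a carbon-carbon double bond between C3 and C4. C4 also carries the carbonyl carbon C7. Beyond C7 sits N2, the nitrogen of a piperidine ring, and at the far end of that ring, opposite N2, an exocyclic double bond runs out to a carbon holding two para-fluorophenyl groups. Here is the whole molecule:

`Oc1ccc2c(c1)O[CH:3]=[C:4]([C:7](=[O:1])[N:2]1[CH2:5]CC(=C(c3ccc(F)cc3)c3ccc(F)cc3)C[CH2:6]1)O2`

What happens here is a turn about the bond from carbon to nitrogen in a tertiary amide. The axis is C7-N2. On the C7 end sit O1 and the dioxine ring, attached through C4, and on the N2 end sit the methylene carbons C5 and C6, both part of the piperidine ring. The origin of both geometries and energies is the neural network potential OrbMol v2. C5 and C6 are alike in the drawing, so any gap between the ends comes from the shape of the rest. The side of O1 is held by C5 at the start and by C6 at the end.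

The drawing leaves a few things open, and I want them written down before reading any values. Does C7-N2 stretch on the way over? Does the nitrogen pucker as it loses its partner in the carbonyl? Does the dioxine ring sit still while the amide turns? What is the barrier, and do the two ends come out level?

First, the turn itself. The dihedral angle O1-C7-N2-C5 is about 0° at the start, 65° in the transition state and about 150° at the end. The torsion O1-C7-N2-C6 runs from about -150° at the start to -64° at the saddle point and to about 0° at the end. At the transition state C5 and C6 straddle the carbonyl plane and lean toward O1.

Now the bonds around the axis. C7-N2 goes from 1.36 Å at the start to 1.42 Å in the transition structure and to 1.36 Å at the end. C7-O1 moves from 1.22 Å through 1.21 Å at the transition state to 1.22 Å. The sum of the three bond angles at N2 is 354° at the start, about 340° at the saddle point and 354° at the end.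

Next, the neighbour on the carbonyl side. The group joined through C7-C4 turns as well. At the saddle point the departure from flat about C7-C4 comes to about 0°; it is about 35° at the start and about 35° at the end. At the start C7-C4 is 1.50 Å, at the transition state 1.48 Å, at the end 1.50 Å.

On to the energies. The zero is the starting form, in gas-phase electronic energy, where nothing else is named. The turn costs a barrier of 15.2 kcal/mol in electronic energy. The path was traced from a single initial conformer. The end lies at 0.0 kcal/mol in electronic energy against the start, which counts as level. OrbMol v2 imitates ωB97M-V/def2-TZVPD. The thermal treatment gives 15.2 kcal/mol as the free energy of activation at 298 K and one atmosphere (low modes after Grimme), and in free energy at 298 K the end lies at 0.0 kcal/mol against the start. All of this describes the single route traced in these notes. Just one of the two ways over the top was calculated.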